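Bonds to make and break in `CC(=O)[N-:7][N+:4](C)=[CH2:2].CO[CH:1]=[CH2:8]>>CO[C@@H:1]1[CH2:2][N:4](C)[N:7](C(C)=O)[CH2:8]1`: C2-C1 and N7-C8 form, no pair of atoms comes apart, and C2-N4 and C1-C8 each drop to a single bond. The step drawn here, read from left to right, is a 1,3-dipolar cycloaddition of an azomethine imine to an alkene. One molecule is the dipole, a chain of three heavy atoms. C2 is a methylene carbon double-bonded to N4. N4 carries a methyl group and a formal plus charge. N7, bonded to N4, carries an acetyl group and a formal minus charge. C2 and N7 are the two ends of the dipole. The other molecule is the alkene, with C1 double-bonded to C8. C1 carries a methoxy group and one hydrogen; C8 is a terminal methylene with two hydrogens. The product is a ring of five atoms, running C1, C2, N4, N7, C8, and neither nitrogen has a formal charge any more. C1 is now a ring carbon and a stereocentre bearing the methoxy group, C2 and C8 are ring methylenes, N4 bears its methyl group and N7 its acetyl group. Geometries from B3LYP-D3(BJ)/def2-SVP; on them electronic energies in the gas phase, barriers from the separated molecules. From B3LYP/def2-SVP to B3LYP-D3(BJ)/def2-SVP this step's barrier goes from 19.7 kcal/mol to 11.5 kcal/mol: by -8.2 kcal/mol. The class's own record, 97 steps computed alike: a median move of -9.5 kcal/mol, eight of ten from -10.3 kcal/mol to -8.2 kcal/mol: this step lies at the upper edge of that span. For a next step computed alike expect the barrier at B3LYP-D3(BJ)/def2-SVP within 1.3 kcal/mol of its barrier at B3LYP/def2-SVP plus the class's median: the sum lay that near in eight of ten or more of the steps counted. This step's own barriers, 19.7 kcal/mol at B3LYP/def2-SVP and 11.5 kcal/mol at B3LYP-D3(BJ)/def2-SVP, differ by 8.2 kcal/mol; the sum with the median, 10.2 kcal/mol, is 1.3 kcal/mol off, within the allowance. This step belongs to the 97 steps counted.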